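Look at what sits around the reacting atoms in `COC(=O)[C:1]1=[CH:9][C@H:11]2[C:2](=O)[O:6][C@@H:5]1[CH:7]=[C:3]2c1ccccn1>>COC(=O)[c:1]1[cH:9][cH:11][c:3](-c2ccccn2)[cH:7][cH:5]1.O=[C:2]=[O:6]`. C5 carries the ring oxygen O6, and its neighbour C1 bears the ester group. C11 carries the carbonyl carbon C2, and its neighbour C3 bears the pyridyl ring. What has to go? Two bonds break, C11-C2 and C5-O6, and C2 leaves with O6 as carbon dioxide.

The step drawn here, read from left to right, is a retro-Diels-Alder loss of carbon dioxide from the bicyclic adduct of a 2-pyrone and an alkyne.

How high is the climb, judged from the drawing alone? The forecaster reasoned that C5 and C11 were both allylic. It reasoned that the partial bonds at the saddle point would spread into the neighbouring alkenes and on into the pyridine ring and the ester carbonyl. It thought that this spreading should reduce the barrier. The forecaster argued that the emerging benzene ring would stabilise the saddle point as well. The forecaster expected the products to be strongly favoured in electronic energy. It reasoned that the loss of carbon dioxide and the gain of a benzene ring would both release energy.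

Now you can turn to the numbers, and to what the word barrier means. What follows is electronic energy at ωB97M-V/def2-TZVP on geometries from B3LYP-D3(BJ)/def2-SVP in the gas phase wherever nothing else is named, with each barrier counted from the reactant at its lowest located minimum.

For this saddle point the calculation gives a barrier of 19.4 kcal/mol in electronic energy above the reactant at its lowest located minimum at ωB97M-V/def2-TZVP//B3LYP-D3(BJ)/def2-SVP in the gas phase. The blind forecast of 24.0 kcal/mol for the barrier in electronic energy above the reactant at its lowest located minimum at ωB97M-V/def2-TZVP//B3LYP-D3(BJ)/def2-SVP in the gas phase was 4.6 kcal/mol too high. Yet one saddle point can be quoted in several kinds of energy, so start from that bare electronic energy and walk through them. The first stop is a barrier of 17.6 kcal/mol in electronic energy with zero-point energy above the reactant at its lowest located minimum at ωB97M-V/def2-TZVP//B3LYP-D3(BJ)/def2-SVP in the gas phase. The second stop is a barrier of 17.7 kcal/mol in enthalpy above the reactant at its lowest located minimum at ωB97M-V/def2-TZVP//B3LYP-D3(BJ)/def2-SVP in the gas phase. What about free energy? The third stop is a barrier of 17.3 kcal/mol in free energy (harmonic, 1 atm) above the reactant at its lowest located minimum at ωB97M-V/def2-TZVP//B3LYP-D3(BJ)/def2-SVP in the gas phase. Treat the low modes separately and you find a barrier of 17.4 kcal/mol in free energy (low modes after Grimme, 1 atm) above the reactant at its lowest located minimum at ωB97M-V/def2-TZVP//B3LYP-D3(BJ)/def2-SVP in the gas phase.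

A standard state says at which reference pressure or concentration each species is counted, and for a dissolved species it is a fixed concentration. Switching the standard state brings a barrier of 17.3 kcal/mol in free energy (harmonic, 1 M) above the reactant at its lowest located minimum at ωB97M-V/def2-TZVP//B3LYP-D3(BJ)/def2-SVP in the gas phase. With the low modes treated separately you have a barrier of 17.4 kcal/mol in free energy (low modes after Grimme, 1 M) above the reactant at its lowest located minimum at ωB97M-V/def2-TZVP//B3LYP-D3(BJ)/def2-SVP in the gas phase.

From where is all this counted? The minimum at the reactant end of the path is a starting point of its own. Counted from there, the calculation has a barrier of 17.8 kcal/mol in electronic energy above the minimum at the reactant end of the path at ωB97M-V/def2-TZVP//B3LYP-D3(BJ)/def2-SVP in the gas phase.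

Where does the step lead? The path has a -47.5 kcal/mol reaction energy in electronic energy between the minima at the two ends of the path at ωB97M-V/def2-TZVP//B3LYP-D3(BJ)/def2-SVP in the gas phase. The same path also shows a -52.4 kcal/mol reaction energy in electronic energy between the minima at the two ends of the path at B3LYP-D3(BJ)/def2-SVP in the gas phase. The separated molecules show a -42.1 kcal/mol reaction energy in electronic energy between the separate, relaxed molecules of the two sides at ωB97M-V/def2-TZVP//B3LYP-D3(BJ)/def2-SVP in the gas phase. The blind forecast of -48.0 kcal/mol for the reaction energy in electronic energy between the separate, relaxed molecules of the two sides at ωB97M-V/def2-TZVP//B3LYP-D3(BJ)/def2-SVP in the gas phase was 5.9 kcal/mol too low.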